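In `COC(=O)[c:6]1c(=O)o[cH:3][cH:9][cH:7]1.COC[CH:8]=[CH2:5]>>COC[C@H:8]1[C@H:3]2OC(=O)[C@:6](C(=O)OC)([CH:7]=[CH:9]2)[CH2:5]1`, the bonds to be made are C6-C5 and C3-C8. The step drawn here, read from left to right, is a Diels-Alder reaction of a 2-pyrone with an alkene. The left side holds two molecules. `COC(=O)[c:6]1c(=O)o[cH:3][cH:9][cH:7]1` is a six-membered lactone ring with a methyl ester group as its one substituent. `COC[CH:8]=[CH2:5]` is a terminal alkene carrying a methoxymethyl group. In the lactone ring, C3 carries one hydrogen and is bonded to the ring oxygen, while C6 carries the methyl ester group and is bonded to the lactone carbonyl carbon. In the alkene, C5 is the methylene end, with two hydrogens, and C8 carries one hydrogen and the methoxymethyl group. The new bond C6-C5 joins the ester-bearing ring carbon to the methylene end, and the new bond C3-C8 joins the oxygen-bearing ring carbon to the substituted alkene carbon. As drawn, no bond between two atoms is lost. C5-C8 drops to a single bond. C6-C7 and C9-C3 each drop to a single bond, and C7-C9 rises to a double bond. The right side is the single molecule `COC[C@H:8]1[C@H:3]2OC(=O)[C@:6](C(=O)OC)([CH:7]=[CH:9]2)[CH2:5]1`, a bicyclic lactone. C3 and C6 are its bridgeheads, linked by three bridges of two atoms each: C9 with C7, C8 with C5, and the ring oxygen with the lactone carbonyl carbon. C3 is bonded to the ring oxygen, C9, C8 and one hydrogen. C6 is bonded to C7, C5, the lactone carbonyl carbon and the carbon of the ester group. The geometries come from B3LYP-D3(BJ)/def2-SVP and stay the same at both levels; reaction energies are differences between the separate, relaxed molecules of the two sides; the energies are electronic, in the gas phase. At B3LYP/def2-SVP this step's reaction energy is -19.5 kcal/mol; at B3LYP-D3(BJ)/def2-SVP it is -29.2 kcal/mol; that is a shift of -9.7 kcal/mol. Within the class, over 317 counted steps, the shift has its median at -10.4 kcal/mol; -12.2 kcal/mol to -8.8 kcal/mol holds eight of ten; this step is among those counted and lies inside that span. As to a further step of the class, take 10.4 kcal/mol off its reaction energy at B3LYP/def2-SVP to estimate the one at B3LYP-D3(BJ)/def2-SVP, with a margin of 1.8 kcal/mol, that span's farthest reach from its median; what the margin covers is the shift's spread among the counted steps, not the error of either level. This step by the rule: -19.5 kcal/mol less 10.4 kcal/mol comes to -29.9 kcal/mol; at B3LYP-D3(BJ)/def2-SVP the calculation gives -29.2 kcal/mol, a gap of 0.7 kcal/mol, inside the margin.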